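Which bonds have to be made and which given up in `CC(=O)[CH:2]=[N+:9]=[N-:1].c1coc(C[C:3]#[CH:7])n1>>CC(=O)[C@@H:2]1[N:9]=[N:1][C:3](Cc2ncco2)=[CH:7]1`, with C2-C7 and N1-C3 the pair to look at?

As drawn, from left to right, this step is a 1,3-dipolar cycloaddition of a diazo compound to an alkyne.

What are the two molecules on the left? One is `CC(=O)[CH:2]=[N+:9]=[N-:1]`, a diazo ketone: C2 stands double-bonded to N9, and N9 double-bonded to N1, with a formal plus charge on N9 and a formal minus charge on N1. The other is `[CH:7]#[C:3]Cc1ncco1`, a terminal alkyne with the triple bond C7-C3.

What stands on the right? One molecule, `CC(=O)[C@H]1C=C(Cc2ncco2)N=N1`, with a five-membered ring that holds two adjacent nitrogens and three carbons.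

Which bonds change? C2-C7 forms, and N1-C3 forms. No atom leaves, and no bond breaks outright. C2-N9 drops to a single bond. C7-C3 drops from a triple to a double bond. The formal charges on N9 and N1 are gone from the drawing of the product.

What sits at the atoms that join? C2 carries an acetyl group and one hydrogen; on the right it is a stereocentre, drawn with one configuration. C7 carries a hydrogen. C3 carries a methylene group, which ties it to the oxazole ring at the carbon between that ring's oxygen and nitrogen.

The geometries, the harmonic frequencies and the energies all come from one level, B3LYP-D3(BJ)/def2-SVP in the gas phase; each reaction energy is the difference between the separate, relaxed molecules of the two sides: what the product side has, less what the reactant side has; the class is one in which two molecules become one. In electronic energy the reaction energy is -50.1 kcal/mol, with zero-point energy -45.5 kcal/mol: this step's correction comes to +4.6 kcal/mol. Every vibration keeps some energy even at absolute zero, its zero-point energy; where two molecules join, part of their translation and rotation turns into new vibrations, which add to the product side's zero-point energy. Across all classes, over 22,029 computed steps in which two molecules become one (none larger than 28 non-hydrogen atoms), around a median of +4.5 kcal/mol, four in five of the corrections lie from +3.4 kcal/mol to +5.6 kcal/mol; without a class to go by, the estimate is the electronic reaction energy plus 4.5 kcal/mol, give or take 1.1 kcal/mol. That count is mostly of cycloadditions, though, and a whole class of any kind can lie outside its margin. Narrowed to this class (479 counted steps) the median correction is +4.5 kcal/mol and four in five fall between +3.7 kcal/mol and +5.4 kcal/mol; this step lies inside that range. With the class known, add 4.5 kcal/mol to a further step's electronic reaction energy to get the one with zero-point energy, with a margin of 0.9 kcal/mol, that range's farthest reach from its median; both margins are on the correction between the two kinds of energy, neither on the level's own error. This step by the coarser rule: -45.6 kcal/mol, against -45.5 kcal/mol from the calculation, a gap of 0.1 kcal/mol, inside that rule's margin of 1.1 kcal/mol. By the class's rule the estimate is -50.1 kcal/mol plus 4.5 kcal/mol, or -45.6 kcal/mol: a gap of 0.1 kcal/mol to the computed -45.5 kcal/mol, inside that rule's margin of 0.9 kcal/mol; here the two rules come equally near.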